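In the nitrile ylide `C[C:9]#[N+:7][CH2-:6]`, a methyl group sits on C9, N7 stands between C9 and the methylene end C6, and the formal charges are plus on N7 and minus on C6. In the alkyne `C[C:1]#[C:5]C1OCCO1`, a methyl group sits on C1 and a cyclic acetal sits on C5. That acetal is a saturated five-membered ring with two oxygen atoms, and the carbon between those oxygens is the atom attached to the alkyne. Neither alkyne carbon bears a hydrogen. The two molecules join end to end: C9-C5 forms and C6-C1 forms in the same step, and no bond breaks. C5-C1 drops from a triple to a double bond, and the carbon-nitrogen triple bond of the ylide becomes a double bond. The product `C[C:9]1=[N:7][CH2:6][C:1](C)=[C:5]1C1OCCO1` holds a new five-membered ring with one nitrogen atom and two double bonds. N7 now bears no formal charge, and C6 is a saturated methylene group bonded to C1. 30 reactions that we have computed ourselves make up a card (the numbers of one class's reactions, counted together) of this reaction's class: each is, as drawn, a 1,3-dipolar cycloaddition of a nitrile ylide to an alkyne; they all pair a nitrile ylide with a disubstituted alkyne. Measured from the complex of the two partners, every barrier here is an electronic energy at ωB97M-V/def2-TZVP//B3LYP-D3(BJ)/def2-SVP in the gas phase. The barriers on the card centre on a median of 13.1 kcal/mol and, for eight of ten, stay between 10.8 kcal/mol and 16.2 kcal/mol. On its own members, one left out at a time, the card's estimate errs by 1.7 kcal/mol on the mean and stays within two kcal/mol for 70% of them. Made without this reaction, the estimate is 13.2 kcal/mol. Computed for this reaction itself, the barrier is 10.9 kcal/mol. That lies at the lower edge of the span of the card's middle eight tenths, within 0.1 kcal/mol of that end. At 2.3 kcal/mol too high, the estimate's miss is larger than the card's mean error of 1.7 kcal/mol. At the saddle point, C9-C5 spans 2.33 Å to 2.51 Å over the card's middle eight tenths, is estimated at 2.45 Å and calculated at 2.42 Å; C6-C1 spans 2.42 Å to 2.63 Å over the card's middle eight tenths, is estimated at 2.49 Å and calculated at 2.57 Å. Which of the two forming bonds is the longer, the estimate has right: C6-C1.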